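`C[C:9]1(C)[CH:7]=[C:3](c2cc(F)cc(F)c2)[CH:5]=[CH:4][S:6]1>>C[C:9](C)=[CH:7]/[C:3](c1cc(F)cc(F)c1)=[CH:5]\[CH:4]=[S:6]`

`C[C:9]1(C)[CH:7]=[C:3](c2c(F)c(F)c(F)c(F)c2F)[CH:5]=[CH:4][S:6]1>>C[C:9](C)=[CH:7]/[C:3](c1c(F)c(F)c(F)c(F)c1F)=[CH:5]\[CH:4]=[S:6]`

The two reactions drawn here belong to one class: read from left to right, each is a six-electron ring opening of a 2H-thiopyran, in which the bond from sulfur to the saturated ring carbon breaks, to an open-chain thiocarbonyl compound with a cis middle double bond.

What stays the same in the 3,5-difluorophenyl member and the pentafluorophenyl member is the ring and what happens to it. Each starts as a six-membered ring of S6, C4, C5, C3, C7 and C9. C9 is the saturated ring carbon: it carries two methyl groups and is bonded to S6 and C7. The ring has two carbon-carbon double bonds, C5-C4 and C7-C3, joined through the single bond C3-C5.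

In both reactions S6-C9 breaks, and no new bond forms between two separate atoms, so the ring opens. Along the chain, C9-C7 rises to a double bond, C7-C3 drops to a single bond, C3-C5 rises to a double bond, C5-C4 drops to a single bond and S6-C4 rises to a double bond.

The one thing changed is the group on C3. In the 3,5-difluorophenyl member, that phenyl ring has fluorine on two carbons and hydrogen on three; in the pentafluorophenyl member, all five of those carbons carry fluorine. C3 is one atom removed from C9, with C7 between them, and both of its chain bonds, C7-C3 and C3-C5, are among those that change between single and double.

Each product is an open chain, with S6 double-bonded to C4 at one end, C9 double-bonded to C7 at the other with its two methyl groups, and the fluorinated phenyl group on C3 in the middle.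

No structure is optimised anew for the other kind of energy: geometries and harmonic frequencies are those of B3LYP-D3(BJ)/def2-SVP; a barrier means, for both members, the height above the reactant at its lowest located minimum; gaps of 1.0 kcal/mol or less are left uncalled; every barrier below is computed at B3LYP-D3(BJ)/def2-SVP in the gas phase; the free energies are for 298.15 K, each molecule taken as an ideal gas at 1 atm.

In electronic energy one finds a barrier of 21.6 kcal/mol for the 3,5-difluorophenyl member and of 23.5 kcal/mol for the pentafluorophenyl member; the 3,5-difluorophenyl member's is the lower by 1.9 kcal/mol.

The 3,5-difluorophenyl member comes to a barrier of 20.1 kcal/mol in free energy, the pentafluorophenyl member to one of 22.0 kcal/mol, a gap of 1.9 kcal/mol with the 3,5-difluorophenyl member as the lower.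

Between electronic energy and free energy the two barriers move by -1.5 kcal/mol (the 3,5-difluorophenyl member) and -1.5 kcal/mol (the pentafluorophenyl member); the gap, the pentafluorophenyl member's barrier less the 3,5-difluorophenyl member's, stays at +1.9 kcal/mol: unchanged to the tenth.

For the 263 pairs counted in this class, which 242 reactions make up, the same change of the kind of energy moves a barrier by 1.6 kcal/mol in the median and a pair's gap by 0.2 kcal/mol, sizes without sign; eight of ten gaps move by 0.7 kcal/mol or less; among the 160 pairs with a called gap in electronic energy the order is the same in free energy for 150, the other way round for none and too close to call for 10; the count takes in this pair too.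

Where a further pair of the class comes in, the estimate of the gap in free energy is the gap in electronic energy, to within 0.7 kcal/mol in eight cases of ten; a barrier by itself moves by 1.6 kcal/mol in the median, at least twice as far as a gap (0.2 kcal/mol); the 0.7 kcal/mol comes from the spread of the gaps' moves and says nothing of the error of the harmonic treatment.

Worked on this pair: a move of 0.0 kcal/mol, within the allowance of 0.7 kcal/mol; the order of the two holds, with the 3,5-difluorophenyl member the lower in electronic energy as in free energy.

How often such an estimate holds was counted on some computed cases of the class; for further cases it may hold less often.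

Outside that comparison, on the same geometries, the more reliable ωB97M-V/def2-TZVP gives electronic barriers of 30.2 kcal/mol for the 3,5-difluorophenyl member and 31.8 kcal/mol for the pentafluorophenyl member.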